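Let us put on the board what the forecaster could see, and what it could see nothing of. It had the two drawn molecules, the product, the bonds that change, and the question; the calculation itself stayed hidden from it. Here is the whole reaction: `CC(=O)O/[CH:3]=[CH:6]\[CH:8]=[CH2:4].N#C[C:9]#[CH:5]>>CC(=O)O[C@@H:3]1[CH:6]=[CH:8][CH2:4][C:9](C#N)=[CH:5]1`. To fix the names, partner A is `[CH2:4]=[CH:8]/[CH:6]=[CH:3]\OC(C)=O`, which bears C3, C4, C6 and C8, and partner B is `[CH:5]#[C:9]C#N`, which bears C5 and C9.

We read the drawing together. C3 carries the oxygen of the ester group, and C4 is the methylene end of the same four-carbon chain. C5 is the end of the triple bond that bears a hydrogen, and C9 carries the cyano group. C4-C9 forms and C3-C5 forms, so a six-membered ring closes in the product. C8-C6 rises to a double bond, while C4-C8 and C6-C3 each drop to a single bond and C5-C9 drops from a triple to a double bond. The ester group and the cyano group end up on ring carbons that have one carbon between them.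

Now the reasoning from the structures alone. The forecaster thought of the ester oxygen as feeding electrons into the chain of four carbons. It thought of the cyano group as pulling electrons out of the triple bond. The forecaster judged that this polarity should bring the barrier down relative to partners that lack such groups. It reasoned that the orbital weight of the chain should be greatest at C4 and that of the triple bond greatest at C5. The forecaster concluded that the pairing drawn here would be the weaker orbital match, and that the barrier should therefore sit a little above that of the other orientation. For the two new bonds, it expected C3-C5 to be the tighter contact at the saddle point, because it thought of C5 as the polarised end of the triple bond. C4-C9, with its cyano-bearing carbon, was expected to stay the wider one. The forecaster assumed that such a ring closure should give off energy, and that the transition state would therefore come early.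

We turn to the optimised saddle point, where the reacting atoms form a ring of six atoms, and start with the geometry. At the methylene end we find C4-C9 measuring 2.43 Å at the transition state; the forecast of 2.35 Å for C4-C9 came out 0.08 Å too short, which counts as a hit. At the oxygen-bearing carbon the structure has C3-C5 measuring 2.14 Å. The forecast of 2.22 Å for C3-C5 came out 0.08 Å too long, which counts as a hit.

How far have the new bonds come? A word on the bookkeeping: the charges are IAO charges and the bond orders are of Wiberg's kind, in the IAO basis, at B3LYP-D3(BJ)/def2-SVP. On that scale C4-C9 has covered 24% of the way to its product bond order at the transition state, and C3-C5 has covered 36% of the way to its product bond order. Across the pair, the two forming bonds have made 30% of their change in bond order on average. As for where the saddle point sits along the way, the blind forecast that the transition state would be early holds: the transition state is early.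

What remains is the height of the climb. Our convention for energies: barriers are counted from the separated molecules; unless something else is named they are given in electronic energy, in the gas phase, at ωB97M-V/def2-TZVP//B3LYP-D3(BJ)/def2-SVP. With the geometry's own method we get a barrier in electronic energy above the separated molecules at B3LYP-D3(BJ)/def2-SVP in the gas phase that comes to 16.7 kcal/mol. The refined energy on the same geometry yields a barrier in electronic energy above the separated molecules at ωB97M-V/def2-TZVP//B3LYP-D3(BJ)/def2-SVP in the gas phase that comes to 22.2 kcal/mol. Against that number, the blind forecast of 19.0 kcal/mol for the barrier in electronic energy above the separated molecules at ωB97M-V/def2-TZVP//B3LYP-D3(BJ)/def2-SVP in the gas phase came out 3.2 kcal/mol too low.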